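How high is the barrier for this sugar ring to leave its chair? Here is the molecule, a flavonol carrying a sugar ring through an ether link: `c1(-c2ccc(c(O)c2)O)c(c(c2c(O)cc(cc2o1)O)=O)[O:9][C@@H:4]1[CH2:8][O:7][C@H:10]([C@@H:6]([C@H:1]1[OH:5])[OH:2])[OH:3]`. The flavonol core, with its catechol ring, hangs from C4 through O9. The moving part is the sugar ring alone, which runs C4-C8-O7-C10-C6-C1, with hydroxyl groups on C1, C6 and C10 and an unsubstituted methylene at C8. The step is a tetrahydropyran ring leaving its chair. O9 on C4 is axial, O3 on C10 is axial, O2 on C6 is axial and O5 on C1 is axial in the starting chair. The path starts from this chair, which need not be the lower one. The neural network potential OrbMol v2 gave both energies and geometries. Before the numbers, here is the forecast made from the drawing alone, blind to any result.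

The forecaster saw a crowded chair, with O3 and O5 on one face and O2 and the bulky ether oxygen O9 on the other, and reasoned that these contacts raised the start and offset part of the usual twist-boat penalty. Hydrogen bonds across the ring in the gas phase still seemed to hold that start in a real minimum, and the favourable overlap between O3 on C10 and ring oxygen O7 seemed partly lost on twisting. The ring oxygen and the bare methylene C8 looked like soft torsions, and the forecaster judged the climb cheaper than in cyclohexane. Eclipsing of the oxygen groups at C6 and C1 still had to be paid for. In the twist-boat, the forecaster pictured neighbouring hydroxyls forming a chain of hydrogen bonds and the flavonol group swinging away from the ring, which placed the end only slightly above the start.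

The potential imitates ωB97M-V with def2-TZVPD. The two minima are a chair and a twist-boat. At the transition state the ring's puckering amplitude comes to 0.52 Å; it is 0.55 Å in the chair and 0.75 Å in the twist-boat. Numbers mean gas-phase electronic energy, counted from the starting minimum. The ring pays a climb of 12.0 kcal/mol to the saddle point. One initial conformer lies behind the barrier. The forecast of 6.0 kcal/mol for the barrier turned out 6.0 kcal/mol too low. Counted from the start, the final form is 7.2 kcal/mol higher. The forecast of 1.5 kcal/mol for the end minus the start turned out 5.7 kcal/mol too low. Leaving the twist-boat costs 4.8 kcal/mol for the reverse step. The step ends short of the other chair, which was left out.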